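`C[Si](C)(C)O[C@H:8]1[CH2:3][N:5](C)[C:2]1=O`

On C8 of the four-membered ring in `C[Si](C)(C)O[C@H:8]1[CH2:3][N:5](C)[C:2]1=O` sit a trimethylsilyloxy group and one hydrogen. C8 is flanked by the carbonyl carbon C2 and the methylene carbon C3, and the ring nitrogen N5, which bears a methyl group, links C3 to C2. The step as drawn is `C[Si](C)(C)O[C@H:8]1[CH2:3][N:5](C)[C:2]1=O>>C[N:5]=[C:2]=O.C[Si](C)(C)O[CH:8]=[CH2:3]`. As drawn, from left to right, this step is a [2+2] cycloreversion of a beta-lactam to an alkene and an isocyanate. The ring bonds C8-C2 and C3-N5 lie opposite each other, and both break. The ring is thereby cut into two fragments, one holding C8 and C3, the other holding N5 and C2. In the alkene `C[Si](C)(C)O[CH:8]=[CH2:3]`, C8-C3 rises to a double bond; C8 is now a vinylic carbon bearing the silyloxy oxygen and no longer a stereocentre, and C3 is a terminal methylene end. In the isocyanate `C[N:5]=[C:2]=O`, N5-C2 rises to a double bond, and C2 now stands doubly bonded to both nitrogen and oxygen, with no bond to any other carbon. The geometries come from B3LYP-D3(BJ)/def2-SVP; the barriers, electronic energies in the gas phase, count from the reactant at its lowest located minimum. This step's barrier is 57.9 kcal/mol at B3LYP/def2-SVP and 57.5 kcal/mol at B3LYP-D3(BJ)/def2-SVP: it moves by -0.4 kcal/mol. Over 43 steps of the class, computed alike, that change has a median of 0.0 kcal/mol; its middle eight tenths run from -0.4 kcal/mol to +0.3 kcal/mol: this step lies at the lower edge of that span. The class's median move is small, 0.0 kcal/mol, so it is the allowance that counts; take the barrier at B3LYP/def2-SVP of a next step computed alike and add the median of its class; the barrier at B3LYP-D3(BJ)/def2-SVP should lie within 0.4 kcal/mol of that: it held in eight of ten or more of these steps. Left as it stands, this step's 57.9 kcal/mol at B3LYP/def2-SVP lies 0.4 kcal/mol from its barrier at B3LYP-D3(BJ)/def2-SVP; once the median is added the distance is 0.4 kcal/mol (the sum: 57.9 kcal/mol): within the allowance. This step is itself among the 43 steps counted.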